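`C[C:4]#[N+:8][N-:2]c1ccccc1.CCO[C:3]#[CH:9]`

Which bonds have to be made here? You need C4-C3 and N2-C9, the two new bonds of this reaction: `C[C:4]#[N+:8][N-:2]c1ccccc1.CCO[C:3]#[CH:9]>>CCO[c:3]1[c:4](C)[n:8][n:2](-c2ccccc2)[cH:9]1`. As drawn, from left to right, this step is a 1,3-dipolar cycloaddition of a nitrile imine to an alkyne.

What are you looking at on the left? One partner, `C[C:4]#[N+:8][N-:2]c1ccccc1`, is the nitrile imine, and its reacting part is a chain of three atoms. C4 is triply bonded to N8, which carries the formal plus charge, and N8 is singly bonded to N2, which carries the formal minus charge. Beyond that chain, C4 bears a methyl group and N2 bears a phenyl group.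

And the other partner? That is `[CH:9]#[C:3]OCC`, ethoxyacetylene, a terminal alkyne with C3-C9 as its triple bond. C3 bears the ethoxy group through its oxygen, and C9 bears a hydrogen.

Which end meets which? Read it off the labels: C4, with its methyl group, joins C3, the carbon with the ethoxy group, while N2, with its phenyl group, joins C9, the carbon with the hydrogen. What becomes of the two triple bonds? In the Kekulé drawing of the product, C4-N8 drops to a double bond, and C3-C9 drops to a double bond.

What is new in `CCOc1cn(-c2ccccc2)nc1C`? It has a five-membered ring, a pyrazole, with two neighbouring nitrogens, and the formal charges are gone.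

The geometries come from B3LYP-D3(BJ)/def2-SVP; the barriers, electronic energies in the gas phase, count from the complex of the two partners. This step's barrier reads 9.7 kcal/mol at B3LYP-D3(BJ)/def2-SVP and 11.6 kcal/mol at ωB97M-V/def2-TZVP, a move by +1.9 kcal/mol. In its class, 121 steps computed alike, the same change comes to +1.7 kcal/mol in the median and to between +0.7 kcal/mol and +2.5 kcal/mol in eight of ten: this step lies inside that span. The ωB97M-V/def2-TZVP barrier of a next step computed alike is estimated from its B3LYP-D3(BJ)/def2-SVP barrier by adding the class's median, and 1.0 kcal/mol is the allowance: among the steps counted the allowance covered eight of ten or more. Left as it stands, this step's 9.7 kcal/mol at B3LYP-D3(BJ)/def2-SVP lies 1.9 kcal/mol from its barrier at ωB97M-V/def2-TZVP; the sum comes to 11.4 kcal/mol with the median, 0.2 kcal/mol away: within the allowance. This step is one of the 121 steps counted.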